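Start at the reactant end of the path, before any bond has started to change. Two separate molecules stand there, `C[C:5](=[O:3])[CH:6]=[C:1]=[O:7]` and `c1coc([C:4]#[CH:2])c1`, and the other end of the path holds a single molecule, `C[c:5]1[o:3][cH:2][c:4](-c2ccco2)[c:1](=[O:7])[cH:6]1`. The step drawn here, read from left to right, is a [4+2] cycloaddition of an alpha-oxoketene with an alkyne to a 4H-pyran-4-one.

Take the molecule with the ketene unit. Its atoms O3, C5, C6 and C1 form an unbroken chain: O3 is double-bonded to C5, C5 is single-bonded to C6, and C6 is double-bonded to C1. C1 in turn is double-bonded to O7. C5 carries a methyl group, C6 carries one hydrogen, and C1 has no substituent beyond C6 and O7.

The other molecule is a terminal alkyne. C4 and C2 are joined by a triple bond, C2 carries one hydrogen, and C4 carries a furan ring, attached through the ring carbon next to the furan oxygen. None of the furan's own bonds stands among those that change.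

Two new bonds form in this step. O3-C2 joins the ketone oxygen to the alkyne carbon that bears the hydrogen. C1-C4 joins the ketene carbon to the alkyne carbon that bears the furan. Nothing breaks outright, and every other change is a change of bond order along the atoms already joined. C5-C6 rises to a double bond. O3-C5 drops to a single bond, and C6-C1 drops to a single bond as well. C2-C4, a triple bond in the alkyne, is drawn as a double bond in the product. C1-O7 is drawn as a double bond at both ends of the path.

The product is a six-membered ring with one oxygen in it. Going round from O3, the ring passes C2 with its hydrogen, C4 with the furan, C1 with its carbonyl oxygen O7, C6 with its hydrogen and C5 with the methyl group, and then closes on O3. The furan on C4 stands directly at the C1-C4 bond, the hydrogen on C2 stands directly at the O3-C2 bond, and the methyl group on C5 stands next to O3.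

A bond's progress is the share made of its change in Wiberg bond order from end to end of the path; the energies, electronic, in the gas phase, at B3LYP-D3(BJ)/def2-SVP, count from the complex of the two partners. The barrier comes to 22.3 kcal/mol, the reaction energy to -54.7 kcal/mol. The saddle point has O3-C2 at 2.05 Å (bond order 0.28) and C1-C4 at 2.17 Å (bond order 0.28). 26%: so far, on the mean, the two forming bonds have come at the saddle point; over 102 steps of the class, computed alike, the median is 24%, and the middle eight tenths run from 15% to 27%: this step lies at the upper edge of that span, within a point of its end. Cut in two at their median reaction energy, -58.8 kcal/mol, these steps part so: the more downhill half has its saddle points at a median of 21%, the other half at 26%: in this class the bonds have come less far at the saddle points of the more downhill steps; this step is of the less downhill half. Beside two other classes computed alike, from the most downhill on, each with its median reaction energy and the median of how far the bonds have come at its saddle points: this step's own class, 102 steps: -58.8 kcal/mol, 24%; 53 steps of the kind a [2+2] cycloaddition of a ketene with an alkene to a cyclobutanone: -28.4 kcal/mol, 41%; 75 steps of the kind a 1,3-dipolar cycloaddition of nitrous oxide to an alkene: +0.9 kcal/mol, 42%. Over the steps of this step's class the bond in O3-C2's place is the further along at the saddle point in 0 of every 100, the one in C1-C4's place in 81; in 19 the two are level or no call can be made; for this step no call can be made. On a next step of this step's class allow for 9 points to either side of the class's median: eight of ten or more of its steps lie within that; less far the more downhill that next step is. At the more reliable ωB97M-V/def2-TZVP the median reaction energy for the 1,3-dipolar cycloaddition of nitrous oxide to an alkene would be about -5 kcal/mol in place of +0.9 kcal/mol, so over half of the steps counted for it are downhill, not uphill.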